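In `C/[N:3]=[N+:2](\C)[N-:1]C(=O)C(F)(F)F.c1cncc([C:7]#[CH:8])c1>>C[N:3]1[N:2](C)[N:1](C(=O)C(F)(F)F)[C:7](c2cccnc2)=[CH:8]1`, the bonds to be made are N3-C8 and N1-C7, and the drawing shows no bond that breaks entirely. One reactant is an open chain of three nitrogens. N3 carries a methyl group and is doubly bonded to N2, which carries another methyl group and a formal positive charge. N1, at the other end of the chain, is singly bonded to N2, holds a formal negative charge and carries a trifluoroacetyl group, whose carbonyl carbon is attached directly to N1 and bears a trifluoromethyl group. The other reactant is a pyridine ring with an ethynyl group on the ring carbon meta to the ring nitrogen. Within that group, C7 is the inner alkyne carbon, joined to the ring, and C8 is the terminal carbon, which carries one hydrogen. As the new bonds are made, N3-N2 drops to a single bond, and C8-C7, a triple bond in the reactant, stands as a double bond in the product. The product holds a new ring of five atoms, three nitrogens in a row and two carbons. Both formal charges are gone from it: N2 and N1 are neutral as drawn. This reaction's class has a card (the numbers of one class's reactions, counted together), which rests on 47 reactions of our own computing; each is, as drawn, a 1,3-dipolar cycloaddition of an azimine to an alkyne; without exception they pair an azimine that bears methyl groups on its middle nitrogen and one end nitrogen and a group on the other, with a terminal alkyne; for each the path counted is the one that bonds the substituted carbon of the alkyne to the end nitrogen of the dipole that bears no methyl group; each holds 15 to 19 non-hydrogen atoms in all. Measured from the separated molecules, every barrier here is an electronic energy at ωB97M-V/def2-TZVP//B3LYP-D3(BJ)/def2-SVP in the gas phase. The barriers on the card centre on a median of 15.1 kcal/mol and, for eight of ten, stay between 11.3 kcal/mol and 17.7 kcal/mol. As an estimate for a member left out, the median of the others has a mean absolute error of 2.4 kcal/mol; for 51% of the members it lies within two kcal/mol. Without this reaction in the count the card's median, its estimate, is 15.2 kcal/mol. For this reaction the calculation gives a barrier of 12.8 kcal/mol. Against the card's middle eight tenths this barrier lies inside the span. The estimate is 2.4 kcal/mol too high; this miss is about as large as the card's mean error, 2.4 kcal/mol. At the saddle point, N3-C8: between 1.96 Å and 2.06 Å in eight of ten of the card's reactions, 2.02 Å by the card's estimate, 2.00 Å in the calculation; N1-C7: between 2.24 Å and 2.46 Å in eight of ten of the card's reactions, 2.33 Å by the card's estimate, 2.38 Å in the calculation. Which of the two forming bonds is the longer, the estimate has right: N1-C7.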